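`Fc1ccccc1[C:3]#[N+:6][S-:9].CC(=O)O[CH:7]=[CH2:2]>>CC(=O)O[C@H:7]1[C:3](c2ccccc2F)=[N:6][S:9][CH2:2]1`

`Clc1ccc([C:3]#[N+:6][S-:9])cc1.CC(=O)O[CH:7]=[CH2:2]>>CC(=O)O[C@@H:7]1[C:3](c2ccc(Cl)cc2)=[N:6][S:9][CH2:2]1`

Read from left to right, both reactions drawn here are of one class: each is a 1,3-dipolar cycloaddition of a nitrile sulfide to an alkene.

Same in both: the alkene partner is vinyl acetate, `[CH2:2]=[CH:7]OC(C)=O`. Its terminal methylene carbon C2 is double-bonded to C7, and C7 carries the acetate oxygen. The other partner is a nitrile sulfide built on a chain of three atoms: C3 is triple-bonded to N6, and S9 sits on N6. The formal plus charge is on N6, the formal minus charge on S9.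

The drawn bond changes are identical in the 2-fluorophenyl member and the 4-chlorophenyl member. C3-C7 forms and S9-C2 forms, both in the one drawn step. C7-C2 drops to a single bond and C3-N6 drops to a double bond. No bond is drawn as breaking.

The one thing changed is the aryl group on C3, an atom that gains a bond, so the varied group is attached directly to a reacting atom. In the 2-fluorophenyl member, fluorine stands on the ring carbon next to the one bonded to C3. In the 4-chlorophenyl member, chlorine stands on the ring carbon opposite that one. Each halogen is on the aryl ring, off the reacting atoms.

Each product is a five-membered ring holding one sulfur, one nitrogen and three carbons. Going round it: C3, N6, S9, C2, C7, and back to C3. C3 carries the aryl group and C7 the acetate oxygen, and C2 is a ring methylene bonded to S9.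

At 1.0 kcal/mol or less a gap counts as too close to call; the barriers are given in electronic energy, all of them at B3LYP-D3(BJ)/def2-SVP; a barrier means, for both members, the height above the separated molecules; each structure is the one optimised in the gas phase, with the solvent model added by a single-point calculation. In the gas phase one finds a barrier of 5.8 kcal/mol for the 2-fluorophenyl member and of 5.7 kcal/mol for the 4-chlorophenyl member, a gap of 0.1 kcal/mol: too close to call. For the 2-fluorophenyl member the barrier in a conductor-like polarizable continuum model of acetonitrile is 8.0 kcal/mol, for the 4-chlorophenyl member it is 9.1 kcal/mol, a gap of 1.1 kcal/mol with the 2-fluorophenyl member as the lower. The 2-fluorophenyl member's barrier moves by +2.2 kcal/mol from the gas phase to the conductor-like model of acetonitrile, the 4-chlorophenyl member's by +3.4 kcal/mol; the 4-chlorophenyl member's barrier less the 2-fluorophenyl member's makes a gap of -0.1 kcal/mol before the change and of +1.1 kcal/mol after, a move of 1.2 kcal/mol. With 522 pairs of 364 reactions of this class counted, the same change of medium moves a barrier by 2.9 kcal/mol in the median and a pair's gap by 0.6 kcal/mol, sizes without sign; eight of ten gaps move by 1.2 kcal/mol or less; of the 284 pairs whose gap is called in the gas phase, the order in the conductor-like model of acetonitrile is the same in 235, the reverse in 1 and too close to call in 48; this pair is one of those counted. If a further pair of this class is in question, what the gap is in the gas phase serves as the estimate in the conductor-like model of acetonitrile, and eight of ten stay within 1.2 kcal/mol of that; a single barrier is another matter: its median move, 2.9 kcal/mol, is at least twice the gap's, 0.6 kcal/mol; these numbers are on the change of medium alone, not on how true the continuum model is. This pair's own move of the gap, 1.2 kcal/mol, lies within the 1.2 kcal/mol that covers eight cases of ten; the order of the two is too close to call in the gas phase and called in the conductor-like model of acetonitrile, with the 2-fluorophenyl member the lower.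

How often such an estimate holds was counted on some computed cases of the class; for further cases it may hold less often.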